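The task is to follow one reaction from its reactant end to its product end, and to state where its transition state lies and how high its barrier is. The reaction as drawn is `c1ccc([N-:7][N+:4]#[CH:5])cc1.FC(F)(F)C[C:8]#[CH:3]>>FC(F)(F)C[c:8]1[cH:5][n:4][n:7](-c2ccccc2)[cH:3]1`. The step drawn here, read from left to right, is a 1,3-dipolar cycloaddition of a nitrile imine to an alkyne.

The reactant end holds two partners. One partner, `c1ccc([N-:7][N+:4]#[CH:5])cc1`, is an open chain of three atoms, C5, N4 and N7. C5 carries one hydrogen and is joined to N4 by a triple bond. N4 carries a formal positive charge and N7 a formal negative charge, and N7 bears the phenyl ring. The other partner, `FC(F)(F)C[C:8]#[CH:3]`, is a terminal alkyne. C3 carries one hydrogen and is joined to C8 by a triple bond, and C8 bears a methylene group that links it to the trifluoromethyl group.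

Two bonds form, C5-C8 and N7-C3, and each joins one partner to the other. C5 and N7 are the two ends of the chain, and C8 and C3 are the two ends of the triple bond, so a ring closes. The product, `FC(F)(F)C[c:8]1[cH:5][n:4][n:7](-c2ccccc2)[cH:3]1`, holds a five-membered ring. Around it run N7, N4, C5, C8 and C3. The phenyl ring stays on N7 and the methylene group on C8, and C5 and C3 each keep their hydrogen. C5-N4 and C8-C3, drawn as triple bonds in the partners, both stand in that ring.

By bond order is meant the Wiberg bond order in the IAO basis, by charge the IAO charge. Unless something else is named, an energy here is an electronic energy at B3LYP-D3(BJ)/def2-SVP in the gas phase, and a barrier is counted from the complex of the two partners. The atoms to look at are C5 and C8, and N7 and C3. At 2% of the stretch of the path in which the bonds change the electronic energy at B3LYP-D3(BJ)/def2-SVP in the gas phase is 8.8 kcal/mol above the complex of the two partners, with C5-C8 at 2.61 Å (bond order 0.08), N7-C3 at 2.59 Å (0.07).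

Where does the transition state lie? The transition state is reached at 21% of the stretch of the path in which the bonds change.

How high does it stand? The calculation gives an 11.4 kcal/mol barrier at B3LYP-D3(BJ)/def2-SVP in the gas phase, in electronic energy, above the complex of the two partners, beside a 13.4 kcal/mol barrier at ωB97M-V/def2-TZVP//B3LYP-D3(BJ)/def2-SVP in the gas phase, in electronic energy, above the complex of the two partners.

How far have the bond changes come there? Judged by how far the bond changes have come at the transition state, 16% on average (under 40% early, over 60% late), the transition state is early; the per cent of the stretch says where it lies on the way, which is another measure. The path has a single stage.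

What do C5-C8 and N7-C3 look like toward the close of the stretch? At 97% of the stretch of the path in which the bonds change the electronic energy at B3LYP-D3(BJ)/def2-SVP in the gas phase is 72.6 kcal/mol below the complex of the two partners, with C5-C8 at 1.44 Å (bond order 1.23), N7-C3 at 1.48 Å (1.15).

From the point at 97% of that stretch the energy has 31.2 kcal/mol yet to fall to the minimum at the product end of the path. The path has a reaction energy of -103.8 kcal/mol at B3LYP-D3(BJ)/def2-SVP in the gas phase, in electronic energy, between the minima at the two ends of the path.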